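A: Start from the drawing, `C/[CH:7]=[CH:3]\[C:8](O)=[C:2](N)N`. C2 carries two amino groups and is doubly bonded to C8. C8 bears the hydroxyl group and is singly bonded to C3. C3 is doubly bonded to C7, and C7 holds the methyl group.

B: And the product?

A: It is `C[CH:7]1[C:2](N)(N)[C:8](O)=[CH:3]1`. C2-C7 forms, so the two ends of the four-carbon chain are joined. C8-C2 drops to a single bond, C8-C3 rises to a double bond, and C3-C7 drops to a single bond.

B: So C2 keeps both amino groups and becomes a saturated carbon, next to the carbon with the methyl group. What do the reacting atoms look like at the saddle point?

A: There C2, C8, C3 and C7 form a ring of four atoms.

B: Where do the geometries come from?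

A: The saddle point and the minima on both sides of it were optimised at B3LYP-D3(BJ)/def2-SVP. Every other level is a single point on those structures.

B: Then fix the convention before any energy is named.

A: Here energies are given in electronic energy at B3LYP-D3(BJ)/def2-SVP in the gas phase, unless something else is named, and a barrier is counted from the minimum at the reactant end of the path.

B: How high is the climb from the open chain to that saddle point?

A: The calculation finds a barrier in electronic energy above the minimum at the reactant end of the path at B3LYP-D3(BJ)/def2-SVP in the gas phase that comes to 44.3 kcal/mol.

B: And where does the closed product lie?

A: For that there is a reaction energy in electronic energy between the minima at the two ends of the path at B3LYP-D3(BJ)/def2-SVP in the gas phase that comes to 15.0 kcal/mol.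

B: Next by name is the level that differs only in the missing correction term. What does it give?

A: The single points yield a barrier in electronic energy above the minimum at the reactant end of the path at B3LYP/def2-SVP//B3LYP-D3(BJ)/def2-SVP in the gas phase that comes to 45.0 kcal/mol.

B: How does that stand against the geometry's own level?

A: In the comparison, going from B3LYP-D3(BJ)/def2-SVP to B3LYP/def2-SVP//B3LYP-D3(BJ)/def2-SVP, in electronic energy in the gas phase, moves the barrier, counted from the minimum at the reactant end of the path, by 0.7 kcal/mol, which counts as about the same.

B: The reaction energy there?

A: It appears as a reaction energy in electronic energy between the minima at the two ends of the path at B3LYP/def2-SVP//B3LYP-D3(BJ)/def2-SVP in the gas phase that comes to 15.0 kcal/mol.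

B: Now the third level. Barrier?

A: Computed on the same structures, it is a barrier in electronic energy above the minimum at the reactant end of the path at M06-2X/def2-TZVP//B3LYP-D3(BJ)/def2-SVP in the gas phase that comes to 47.3 kcal/mol.

B: And the product side?

A: This level has a reaction energy in electronic energy between the minima at the two ends of the path at M06-2X/def2-TZVP//B3LYP-D3(BJ)/def2-SVP in the gas phase that comes to 12.4 kcal/mol.

B: What is the shift of the barrier?

A: As for the shift, going from B3LYP-D3(BJ)/def2-SVP to M06-2X/def2-TZVP//B3LYP-D3(BJ)/def2-SVP, in electronic energy in the gas phase, raises the barrier, counted from the minimum at the reactant end of the path, by 3.1 kcal/mol.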